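`COC(=O)O[CH2:6][C:1](=O)[N:2]=[N+:7]=[N-:8]>>COC(=O)O[CH2:6][N:2]=[C:1]=O.[N:7]#[N:8]`

`CC(=O)OC[CH2:6][C:1](=O)[N:2]=[N+:7]=[N-:8]>>CC(=O)OC[CH2:6][N:2]=[C:1]=O.[N:7]#[N:8]`

One class holds both reactions shown: taken from left to right as drawn, either one is a Curtius rearrangement.

The methoxycarbonyloxy member and the acetoxymethyl member share one reacting core, with a single molecule on the left-hand side and two molecules on the right-hand side. In each member the left-hand side is an acyl azide, in which the carbonyl carbon C1 carries C6 and the nitrogen chain N2, N7, N8. The right-hand side holds an isocyanate, with N2 bound to C6 and to C1, and dinitrogen, made up of N7 and N8. The right-hand side has the new bond C6-N2, which is absent from the left-hand side. The bonds C6-C1 and N2-N7 are gone. C1-N2 is drawn single on the left-hand side and double on the right-hand side, and N7-N8 is drawn double on the left-hand side and triple on the right-hand side. The one group that is changed stands directly on C6, an atom whose bonds change. In the methoxycarbonyloxy member, C6 bears the methoxycarbonyloxy group through its single-bonded oxygen. In the acetoxymethyl member, C6 bears the acetoxymethyl group through its methylene carbon. Each group has that place on C6 on both sides of its reaction.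

A difference of 1.0 kcal/mol or less is too close to call; above that, the lower reaction energy is the more negative or less positive one; both reaction energies are defined alike: the difference between the separate, relaxed molecules of the two sides, with the left-hand side subtracted; the same structures, those optimised in the gas phase, are used in both media; the reaction energies compared are electronic ones, from the single level B3LYP-D3(BJ)/def2-SVP. In the gas phase the reaction energy of the methoxycarbonyloxy member is -46.6 kcal/mol and that of the acetoxymethyl member -44.5 kcal/mol; the methoxycarbonyloxy member's reaction energy is the lower of the two, by 2.1 kcal/mol. For the reaction energy in a conductor-like polarizable continuum model of toluene the calculation returns -45.8 kcal/mol for the methoxycarbonyloxy member and -44.2 kcal/mol for the acetoxymethyl member; the methoxycarbonyloxy member's reaction energy is the lower of the two, by 1.6 kcal/mol. The difference, the acetoxymethyl member's reaction energy less the methoxycarbonyloxy member's, is itself a reaction energy: that of a formal exchange, the acetoxymethyl member's reaction run forwards and the methoxycarbonyloxy member's run backwards. The methoxycarbonyloxy member's reaction energy shifts by +0.8 kcal/mol between the gas phase and the conductor-like model of toluene; the acetoxymethyl member's shifts by +0.3 kcal/mol; that takes the difference from +2.1 kcal/mol to +1.6 kcal/mol: a change of 0.5 kcal/mol. Within the class (297 counted pairs from 203 reactions), by size, reaction energies shift by 0.3 kcal/mol in the median and differences change by 0.2 kcal/mol; eight in ten differences change by no more than 0.5 kcal/mol; 148 pairs can be ranked in the gas phase, and in the conductor-like model of toluene the ranking is unchanged in 139, reversed in none and lost, as too close, in 9; this pair is part of that count. If the pair is a new one of this class, the difference in the conductor-like model of toluene can be put equal to the one in the gas phase, a rule that is off by 0.5 kcal/mol or less eight times out of ten; of the 148 ranked pairs the ranking survives in 139; for a single reaction energy the median shift is 0.3 kcal/mol, above the difference's 0.2 kcal/mol yet under two times that; the 0.5 kcal/mol reflects how the differences scatter, not how accurate the continuum model is. Carried over unchanged, this pair's difference would be off by 0.5 kcal/mol, within the 0.5 kcal/mol allowed; and the methoxycarbonyloxy member keeps the lower reaction energy from the gas phase to the conductor-like model of toluene.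

How often such an estimate holds was counted on some computed cases of the class; for further cases it may hold less often.

With the geometries unchanged, a better level, ωB97M-V/def2-TZVP, gives gas-phase reaction energies of -56.1 kcal/mol for the methoxycarbonyloxy member and -53.3 kcal/mol for the acetoxymethyl member.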